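Start at the reactant end of the path, with the two partners as drawn and every bond as it stands on the left-hand side. With labels on the reacting atoms, the step is `FC(F)(F)c1cccc([C:9]#[N+:5][CH2-:1])c1.CN(C)[C:3]#[N:7]>>CN(C)[C:3]1=[N:7][CH2:1][N:5]=[C:9]1c1cccc(C(F)(F)F)c1`. The step drawn here, read from left to right, is a 1,3-dipolar cycloaddition of a nitrile ylide to a cyano group.

Take the left-hand side one molecule at a time. In the first, C9 carries a benzene ring with a trifluoromethyl group on it, and a triple bond joins C9 to N5. N5 bears the formal plus charge. Its other neighbour is C1, a methylene end with the formal minus charge. The atoms that react in this molecule make a chain of three: C9, N5, C1. In the second molecule, C3 carries the dimethylamino group and a triple bond joins C3 to N7.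

Now read the right-hand side, as anyone planning to make this ring would. Two bonds form: C9-C3 and C1-N7. The product holds a five-membered ring. Going round it, one meets C3, N7, C1, N5 and C9. C1 ends up as a ring methylene group between the two nitrogens, N5 and N7, while C9 and C3 end up as neighbours, each with its old substituent. C3-N7 and C9-N5 are drawn as double bonds in the product, and the formal charges are gone.

That is what the drawing gives; the heights and distances have to come from the calculation. For the numbers from here on, unless the sentence names something else, read every energy as electronic energy at B3LYP-D3(BJ)/def2-SVP in the gas phase and every barrier as measured from the complex of the two partners. By bond order is meant the Wiberg bond order in the IAO basis, by charge the IAO charge.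

The atoms to look at are C9 and C3 on one side of the new ring, C1 and N7 on the other. In the calculation, the point at 1% of the stretch of the path in which the bonds change has an electronic energy at B3LYP-D3(BJ)/def2-SVP in the gas phase of 11.4 kcal/mol above the complex of the two partners, with 2.58 Å for C9-C3 (bond order 0.07), 2.84 Å for C1-N7 (0.04).

Where does the transition state lie? The transition state comes at 35% of the stretch of the path in which the bonds change.

How high does it stand? The calculation puts the climb at a barrier of 16.5 kcal/mol at B3LYP-D3(BJ)/def2-SVP in the gas phase, in electronic energy, above the complex of the two partners. Beside it stands a barrier of 16.3 kcal/mol at ωB97M-V/def2-TZVP//B3LYP-D3(BJ)/def2-SVP in the gas phase, in electronic energy, above the complex of the two partners.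

How far have the two forming bonds come at that point? The two forming bonds have made 24% of their change in bond order at the transition state, on average: by that measure (under 40% early, over 60% late) it is early; where it lies on the way, in per cent of the stretch, is another measure. Along the path the bonds change in one stage.

On the other side of the transition state, the bonds to watch are again C9-C3 and C1-N7. The point at 75% of the stretch of the path in which the bonds change has an electronic energy at B3LYP-D3(BJ)/def2-SVP in the gas phase of 12.9 kcal/mol below the complex of the two partners, with 1.74 Å for C9-C3 (bond order 0.83), 1.94 Å for C1-N7 (0.75).

From the point at 75% of that stretch the energy has 44.1 kcal/mol yet to fall to the minimum at the product end of the path. The step as a whole comes out with a reaction energy of -57.0 kcal/mol at B3LYP-D3(BJ)/def2-SVP in the gas phase, in electronic energy, between the minima at the two ends of the path.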